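Look at what surrounds the reacting atoms in `C=[C:1](C)[CH2:8][C:7](C(=O)O)=[O:2]`. C1 is an alkene carbon: it carries a methyl group and a double bond to a terminal methylene group, and its third bond goes to the methylene carbon C8. C8 is bonded to the ketone carbon C7, which carries the carbonyl oxygen O2 and a carboxylic acid group. In the product `C=[C:1](C)[O:2][C:7](C(=O)O)=[CH2:8]` the same isopropenyl group sits on O2. Two bonds are exchanged between the two drawings: C1-O2 forms and C1-C8 breaks. Next to them, C7-C8 rises to a double bond, and C7-O2 drops to a single bond. The four atoms C1, C8, C7 and O2 make up a ring of four atoms at the transition state.

What would one expect from the drawings alone? The forecaster reasoned that a four-centre shift of this kind has no helpful orbital overlap, so it expected a costly barrier. It thought that the alkene character of C1 could spread charge and give some relief. The forecaster argued that giving up a carbonyl double bond for a carbon-carbon double bond and a carbon-oxygen single bond should cost energy, so the transition state should look like the product. The forecaster concluded that the new bond to oxygen should be the one that has moved further in bond order, while the old carbon-carbon bond would be somewhat behind it. It reasoned that partial carbon-oxygen bonds should be shorter than partial carbon-carbon bonds of like bond order, and it guessed the two distances accordingly.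

Now the geometry of the saddle point. The calculation gives lengths of 2.02 Å for C1-O2 and 2.38 Å for C1-C8 at the transition state. On the bond to oxygen: the forecast of 1.95 Å for C1-O2 is 0.07 Å shorter than the calculated value and counts as a hit. On the bond to the methylene carbon: the forecast of 2.15 Å for C1-C8 is 0.23 Å shorter than the calculated value.

Distances alone leave open how far each bond has changed, and for that a convention is needed: bond orders are Wiberg bond orders in the IAO basis and charges are IAO charges, at B3LYP-D3(BJ)/def2-SVP on the data set's geometries. The calculation gives a bond order of 0.25 for C1-O2 at the transition state and a bond order of 0.18 for C1-C8. In terms of each bond's own change, C1-O2 has made 23% of its change in bond order, and C1-C8 has made 84% of its change in bond order. On the two changing bonds: the blind forecast that C1-O2 would be further along than C1-C8 at the transition state does not hold: at the transition state, C1-C8 is further along than C1-O2. For the step as a whole the calculation gives a synchronicity of 0.43 at the transition state. On the position of the saddle point between the two sides, on average the two forming and breaking bonds stand at 53% of their change in bond order at the transition state, and the saddle point is central.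

Where does the charge sit in this arrangement? The calculation finds a charge of 0.25 e on C1 at the transition state, a charge of -0.34 e on C8 and a charge of -0.51 e on O2. The three-atom unit that the group bridges shows a bond order of 1.34 for C7-C8 and a bond order of 1.19 for C7-O2.

That leaves the energies, and a word on their convention: the level is B3LYP-D3/TZVP in the gas phase and the energies are given in electronic energy, unless something else is named; a barrier is counted from the reactant as the data set optimised it on its own. The saddle point and the energies, at B3LYP-D3/TZVP, come from the RGD1 data set, which assigned the saddle point to this reaction with a trained classifier and reports no path followed from it at a DFT level; ours, on the data set's geometries, are the bond orders and charges, at B3LYP-D3(BJ)/def2-SVP. For the forward direction the calculation gives a 91.9 kcal/mol barrier in electronic energy at B3LYP-D3/TZVP in the gas phase (above the reactant as the data set optimised it on its own). On the height of this barrier: the blind forecast of 50.0 kcal/mol for the barrier in electronic energy at B3LYP-D3/TZVP in the gas phase (above the reactant as the data set optimised it on its own) lies 41.9 kcal/mol under the calculated value. Setting the two sides against each other, the calculation gives a reaction energy in electronic energy at B3LYP-D3/TZVP in the gas phase (between the molecules of the two sides, each as the data set optimised it on its own) that comes to 12.6 kcal/mol. For the way back from the enol ether the calculation gives a reverse barrier in electronic energy at B3LYP-D3/TZVP in the gas phase (above the product as the data set optimised it on its own) that comes to 79.4 kcal/mol.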